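What do the drawn structures actually commit us to? The reaction as drawn is `CC[C@@:9]1(c2ccccc2OC)[CH2:6][C:1](=O)[O:4]1>>CC[C:9](c1ccccc1OC)=[CH2:6].O=[C:1]=[O:4]`. On the left, C9 is a ring carbon that carries an ethyl group and a phenyl ring, and that phenyl ring has a methoxy group on the carbon beside its point of attachment. Next to C9 stands C6, a ring methylene. C1 is the carbonyl carbon, and O4 closes the four-membered ring of C9, C6, C1 and O4. On the right, that ring is gone. Two bonds break, C6-C1 and C9-O4. C6-C9 rises to a double bond, and O4-C1 rises to a double bond in the carbon dioxide. The ethyl and phenyl groups stay on C9. The step drawn here, read from left to right, is a loss of carbon dioxide from a beta-lactone ([2+2] cycloreversion to an alkene).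

What remains open once the drawing has been read? How high is the barrier, what is the energy of the reaction, and by how much does each number differ from one level to another? A sceptic also asks where the structures behind those numbers come from. The saddle point and the minima on both sides were optimised at B3LYP-D3(BJ)/def2-SVP, and each other level here is a single point on those geometries.

Unless something else is named, an energy here is an electronic energy at B3LYP-D3(BJ)/def2-SVP in the gas phase, and a barrier is counted from the reactant at its lowest located minimum. Start with the level of the geometries, where the calculation places the saddle point at a barrier of 31.2 kcal/mol in electronic energy above the reactant at its lowest located minimum at B3LYP-D3(BJ)/def2-SVP in the gas phase. And the two sides of the reaction? For them the calculation finds a reaction energy of -4.6 kcal/mol in electronic energy between the separate, relaxed molecules of the two sides at B3LYP-D3(BJ)/def2-SVP in the gas phase.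

A number from one level invites a check at another. Take a second level next. What height does it assign to the same saddle point? The answer is a barrier of 37.9 kcal/mol in electronic energy above the reactant at its lowest located minimum at M06-2X/6-311+G(d,p)//B3LYP-D3(BJ)/def2-SVP in the gas phase. How large is the shift? Going from B3LYP-D3(BJ)/def2-SVP to M06-2X/6-311+G(d,p)//B3LYP-D3(BJ)/def2-SVP, in electronic energy in the gas phase, raises the barrier, counted from the reactant at its lowest located minimum, by 6.6 kcal/mol. What about the two sides? Here the step has a reaction energy of -4.5 kcal/mol in electronic energy between the separate, relaxed molecules of the two sides at M06-2X/6-311+G(d,p)//B3LYP-D3(BJ)/def2-SVP in the gas phase.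

A third level remains to be tested, again on the same set of geometries. What height does the saddle point have there? It stands at a barrier of 40.2 kcal/mol in electronic energy above the reactant at its lowest located minimum at ωB97X-D/def2-SVP//B3LYP-D3(BJ)/def2-SVP in the gas phase. And the shift? Going from B3LYP-D3(BJ)/def2-SVP to ωB97X-D/def2-SVP//B3LYP-D3(BJ)/def2-SVP, in electronic energy in the gas phase, raises the barrier, counted from the reactant at its lowest located minimum, by 9.0 kcal/mol. The last question concerns the two sides again, and for them the step has a reaction energy of -0.4 kcal/mol in electronic energy between the separate, relaxed molecules of the two sides at ωB97X-D/def2-SVP//B3LYP-D3(BJ)/def2-SVP in the gas phase.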